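The methoxy member is `CC[N+:6](=[CH2:2])[O-:4].CO/[CH:8]=[CH:9]/C>>CC[N:6]1[CH2:2][C@@H:8](OC)[C@H:9](C)[O:4]1`, and the trifluoromethyl member is `CC[N+:6](=[CH2:2])[O-:4].C/[CH:9]=[CH:8]/C(F)(F)F>>CC[N:6]1[CH2:2][C@@H:8](C(F)(F)F)[C@H:9](C)[O:4]1`. One class holds both reactions shown: taken from left to right as drawn, either one is a 1,3-dipolar cycloaddition of a nitrone to an alkene.

A single change separates the two structures: the methoxy group of the methoxy member is a trifluoromethyl group in the trifluoromethyl member. On the left-hand side of each reaction stand two molecules: the nitrone `[CH2:2]=[N+:6]([O-:4])CC`, the same in both, and an alkene, `C/[CH:9]=[CH:8]/OC` in the methoxy member and `C/[CH:9]=[CH:8]/C(F)(F)F` in the trifluoromethyl member. The nitrone has the double bond C2-N6, a positive formal charge on N6 and a negative formal charge on O4; the alkene has the double bond C8-C9. On the right-hand side stands one molecule, `CC[N:6]1[CH2:2][C@@H:8](OC)[C@H:9](C)[O:4]1` in the methoxy member and `CC[N:6]1[CH2:2][C@@H:8](C(F)(F)F)[C@H:9](C)[O:4]1` in the trifluoromethyl member, with a ring of five atoms: N6, C2, C8, C9 and O4. Two bonds are new there, C2-C8 and O4-C9, and the formal charges are gone. C2-N6 drops to a single bond, and C8-C9 drops to a single bond. The changed group sits directly on C8, an atom whose bonds change: on the left-hand side C8 is an alkene carbon, and on the right-hand side it is the ring carbon bonded to C2 and C9.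

Lower means further towards the negative; at 1.0 kcal/mol or less apart, two reaction energies are too close to call; what is compared throughout is the electronic reaction energy at B3LYP-D3(BJ)/def2-SVP; one definition serves both members: right-hand side less left-hand side, taken between the separate, relaxed molecules of the two sides; the structures of reactants and products were optimised once, in the gas phase, and both media use them. The methoxy member has a reaction energy of -28.9 kcal/mol in the gas phase, the trifluoromethyl member one of -34.2 kcal/mol: the trifluoromethyl member is lower in reaction energy by 5.3 kcal/mol. In a conductor-like polarizable continuum model of toluene, -27.3 kcal/mol is computed as the reaction energy of the methoxy member, -32.2 kcal/mol as that of the trifluoromethyl member, so that the trifluoromethyl member lies 4.9 kcal/mol lower. The difference, the trifluoromethyl member's reaction energy less the methoxy member's, is what a formal exchange would cost or give: the trifluoromethyl member's reaction forwards together with the methoxy member's backwards. Putting the conductor-like model of toluene in place of the gas phase shifts the methoxy member's reaction energy by +1.6 kcal/mol and the trifluoromethyl member's by +2.0 kcal/mol; the difference was -5.3 kcal/mol and becomes -4.9 kcal/mol: a change of 0.4 kcal/mol. In this class, where 542 pairs of 654 reactions are counted, the median shift of a reaction energy is 2.2 kcal/mol in size, the median change of a difference 0.4 kcal/mol; eight in ten differences change by 0.8 kcal/mol or less; 389 pairs can be ranked in the gas phase, and in the conductor-like model of toluene the ranking is unchanged in 359, reversed in none and lost, as too close, in 30; this pair was itself counted for the class. For a pair of the class that was not counted, take the difference in the conductor-like model of toluene to be its value in the gas phase: within 0.8 kcal/mol of that value eight times out of ten; the lower member stays the lower in 359 of 389 pairs that can be ranked; one reaction energy alone shifts by 2.2 kcal/mol in the median, at least double the 0.4 kcal/mol of a difference; agreement between the two settings is counted; the accuracy of the continuum model is a separate matter. For this pair the rule is off by 0.4 kcal/mol, a miss within the 0.8 kcal/mol that covers eight pairs in ten; the trifluoromethyl member stays the lower member, in the gas phase and in the conductor-like model of toluene.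

How often such an estimate holds was counted on some computed cases of the class; for further cases it may hold less often.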